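How long is the forming bond at the transition state of the step `c1(c(C(C)C)cccc1)Sc1ccc(cc1C(F)(F)F)-c1cc(N2C[CH:4][C@H](O)CC2)ncc1.O(C([CH:8]=[CH2:6])=O)C>>C1[C@H]([C@@H:4](CN(C1)c1nccc(-c2ccc(Sc3ccccc3C(C)C)c(C(F)(F)F)c2)c1)[CH2:6][CH:8]C(OC)=O)O`, how high is its barrier, and where does the step finish?

C4 is the radical carbon of a saturated nitrogen ring. One neighbour of C4 carries the hydroxyl group, and the other is a methylene group bonded to the ring nitrogen, which bears a pyridine ring. In the methyl acrylate, C6 is the methylene end of the alkene and C8 carries the ester group. C4-C6 forms and C6-C8 becomes a single bond, and in the product C8 carries the radical next to the ester group.

The step is an addition of a carbon radical to an alkene bearing an acceptor group.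

The forecaster reasoned that the step should release energy, with a new sigma bond replacing a pi bond and a stabilised radical forming. It reasoned that the transition state should be early and that the forming bond should remain long. The forecaster pictured C4 as a mildly nucleophilic radical that should interact well with the low-lying acceptor orbital of the alkene. The forecaster thought the large substrate should hold the methyl acrylate through dispersion and perhaps a weak contact from the hydroxyl group to the ester group. It reasoned that part of this binding would be given up at the transition state, which would raise the barrier. Tightening of soft modes should add to the barrier as well.

The optimised transition state shows C4-C6 of length 2.33 Å at the saddle and a C6-C8 distance of 1.35 Å in the transition structure. Beside these stand a C6-C8 distance of 1.32 Å at the start of the path, a C6-C8 distance of 1.48 Å in the path's last minimum and a C4-C6 distance of 1.55 Å at the path's end. The blind guess of 2.31 Å for C4-C6 at the transition state came out 0.02 Å too short.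

For the energies, gas-phase free energy (low modes after Grimme, 1 atm and 298 K) is meant, measured from the two partners' complex. Energies and coordinates are those of a neural network potential, OrbMol v2.

The calculation finds a 6.0 kcal/mol barrier. The blind guess of 9.0 kcal/mol for the barrier came out 3.0 kcal/mol too high. The step comes with a reaction energy that comes to -21.6 kcal/mol from the first minimum to the last. The barrier counts from one arrangement and conformer of the partners, and a lower one may exist. The potential aims to copy ωB97M-V/def2-TZVPD. Not drawn is a hydrogen bond at the end, from a hydroxyl hydrogen of the substrate to a carbonyl oxygen of the methyl acrylate.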